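The bonds you have to make and break carry their atom labels here: `[H]/[N:5]=[CH:6]/C1[CH:7]([OH:8])[CH:9]1C>>C[CH:9]1C([CH:7]=[O:8])[CH:6]1[NH2:5]`. The steps of its class are taken from two public data sets and computed anew: those in which the same pattern of bonds between the same elements forms, breaks and changes in order. What is the molecule on the left? It is a cyclopropane with a substituent on each of its three ring carbons. C7 bears a hydroxyl group, with O8 as its oxygen and H8 as its hydrogen, so this part of the molecule is a cyclopropanol. C9, the ring neighbour of C7, bears a methyl group. The third ring carbon has no label, and it bears C6, the carbon of an imine: C6 is doubly bonded to N5, and N5 carries one hydrogen besides. Each of the ring carbons also has one hydrogen of its own, and so does C6. Which bonds change, then? Begin in the ring: C9-C7 breaks, and the cyclopropane opens at the carbon bearing the hydroxyl group. C6-C9 forms, joining the imine carbon to the methyl-bearing carbon. Now go to the oxygen: O8-H8 breaks and N5-H8 forms, which hands H8 from oxygen to nitrogen. Two bonds form and two break, all in the same step. What of the bonds that change their order? C7-O8 rises to a double bond, and C6-N5 drops to a single bond. At the saddle point the reacting atoms H8, O8, C7, C9, C6 and N5 form a ring of six atoms. What is new in the product? A new cyclopropane, whose ring is C6, C9 and the unlabelled carbon; C6 now bears an amino group, and the unlabelled carbon bears C7 as an aldehyde carbon, with O8 as its oxygen. Counted from the minimum at the reactant end of the path: electronic energies, gas phase, geometries from B3LYP-D3(BJ)/def2-SVP throughout. At M06-2X/def2-TZVP this step's barrier is 45.1 kcal/mol, at ωB97M-V/def2-TZVP 44.0 kcal/mol: a move by -1.1 kcal/mol. For that change the class's median is -0.4 kcal/mol over 31 steps computed alike; eight of ten lie between -1.3 kcal/mol and +0.8 kcal/mol; this step lies inside that span. The class's median move, -0.4 kcal/mol, is small: what counts on a next step of this class computed alike is the allowance: the barrier at M06-2X/def2-TZVP with the median added came within 1.2 kcal/mol of the barrier at ωB97M-V/def2-TZVP in eight of ten or more of these steps. This step's own sum, 44.7 kcal/mol, misses its barrier at ωB97M-V/def2-TZVP by 0.7 kcal/mol: within the allowance; without the median added the miss is 1.1 kcal/mol; this step is itself among the 31 steps counted.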